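`[Cu:5]<-1(<-[P:2](C(C)(C)C)(C(C)(C)C)C(C)(C)C)([B:3]2OC(C)(C)C(C)(C)O2)<-[CH2:4]=[CH:1]1CSc1ncnc2n(CC3CC3)ncc21`

The organic partner is an allyl thioether, and it is bound to copper through its terminal alkene, C1-C4, which Cu5 holds side-on. C1 carries the methylene group of the side chain, whose sulfur leads to a pyrazolopyrimidine with a cyclopropylmethyl group on a ring nitrogen, while C4 is the terminal methylene carbon. The step takes this copper boryl alkene complex to an alkyl copper complex: `[Cu:5]<-1(<-[P:2](C(C)(C)C)(C(C)(C)C)C(C)(C)C)([B:3]2OC(C)(C)C(C)(C)O2)<-[CH2:4]=[CH:1]1CSc1ncnc2n(CC3CC3)ncc21>>[Cu:5](<-[P:2](C(C)(C)C)(C(C)(C)C)C(C)(C)C)[C@H:1]([CH2:4][B:3]1OC(C(O1)(C)C)(C)C)CSc1ncnc2c1cnn2CC1CC1`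

Arrows in the drawing mark ligand atoms that lend electrons to the metal, and neighbouring carbons with arrows are held side-on as one unit. Read that way, the drawing puts the alkene, a phosphine and a boryl group on the metal at the start. At the start Cu5 holds tri-tert-butylphosphine. Its phosphorus is P2, and B3 is the boron of a pinacol boryl group, bonded directly to Cu5. The step is the shift of a boryl group from copper to the end carbon of a bound alkene. In the drawing C4-B3 forms, and Cu5-B3 and Cu5-C4 break. In the end drawing Cu5 carries P2 and C1 alone, C1 has become a stereocentre, and C4 is a methylene group between C1 and B3. The pinacol ring, the thioether and the pyrazolopyrimidine appear unchanged in both drawings.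

A neural network potential named OrbMol v2 yielded the energies and coordinates; OrbMol v2 aims to copy ωB97M-V/def2-TZVPD, and a small network trained at this level on like steps corrected both geometries and energies. All three points were treated as singlets.

The drawing leaves several matters open. Could boron instead reach C1? Could the sulfur or the heteroaromatic rings compete for the metal? Does Cu5 let go of B3 and C4 before the saddle point, or after it? Does C1 draw nearer to Cu5 along the way? How far has the alkene become a single bond at the transition state? Does the phosphine feel the change? How far can the new bond be followed? How much energy must be crossed, and how much comes back?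

The questions of scope are settled first. The direction of addition was set by the drawing and not chosen by the calculation, and the direction that puts Cu5 on C4 is not part of this account. No other reactive group of the molecule was tried.

The copper contacts come next. At the start Cu5-B3 is 2.03 Å, at the transition state 2.09 Å. Cu5-C4 is 2.00 Å at the start, 2.00 Å at the saddle point and 2.89 Å at the end. At the start Cu5-C1 is 2.09 Å, at the transition state 2.01 Å, at the end 1.96 Å. The carbon frame follows. At the saddle point C1-C4 reads 1.48 Å; it is 1.40 Å at the start and 1.55 Å at the end. The phosphine contact ends the survey of the metal. Cu5-P2 measures 2.19 Å in the transition state, against 2.27 Å at the start and 2.23 Å at the end. The new bond to boron remains. C4-B3 is 1.56 Å at the end. The saddle-point length of C4-B3 is left out, as the method fixes it less well.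

Energies end the account. Values are gas-phase electronic energy, measured from the first minimum. The step passes a saddle point 7.3 kcal/mol above the start. The barrier belongs to one initial conformer. The end lies 28.4 kcal/mol below the start, and the end complex faces a return barrier of 35.7 kcal/mol.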